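`Cl[C:7]#[N+:2][O-:5].Fc1ccc([C:4](c2ccccc2)=[S:9])cc1>>Fc1ccc([C@@:4]2(c3ccccc3)[O:5][N:2]=[C:7](Cl)[S:9]2)cc1`

`[CH:7]#[N+:2][O-:5].Fc1ccc([C:4](c2ccccc2)=[S:9])cc1>>Fc1ccc([C@@:4]2(c3ccccc3)[O:5][N:2]=[CH:7][S:9]2)cc1`

The two reactions drawn here belong to one class: read from left to right, each is a 1,3-dipolar cycloaddition of a nitrile oxide to a thiocarbonyl group.

The single change between the two structures is the group on C7: a chlorine atom in the chloro member, a hydrogen atom in the hydrogen member. In each member, one partner is a chain of three atoms, C7, N2 and O5, with a C7-N2 triple bond, a formal positive charge on N2 and a formal negative charge on O5. The other partner is the same thiocarbonyl compound in both members: C4 carries a double bond to S9, an unsubstituted phenyl ring and a second phenyl ring with a fluorine atom para to C4. Two bonds form, C7-S9 and O5-C4, joining the ends of the chain to the two atoms of the thiocarbonyl group. C7-N2 drops to a double bond and S9-C4 drops to a single bond; no bond is drawn as broken outright. The varied group sits directly on C7, an atom that gains a bond, and it stays on C7 in the product. Each product is a five-membered ring running C4, O5, N2, C7, S9 and back to C4. C4, now bonded to O5 and S9, keeps both aryl rings and is a stereocentre.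

The kind of energy and the medium stay the same throughout: electronic energy, in the gas phase; a gap is called only where it is larger than 1.0 kcal/mol; the two barriers have the same kind of zero: the separated molecules; one set of geometries, from B3LYP-D3(BJ)/def2-SVP, serves both levels. At M06-2X/def2-TZVP the calculation gives 5.1 kcal/mol for the chloro member and 9.0 kcal/mol for the hydrogen member: the chloro member has the lower barrier, by 3.9 kcal/mol. The chloro member comes to a barrier of 2.9 kcal/mol at ωB97M-V/def2-TZVP, the hydrogen member to one of 7.5 kcal/mol: the chloro member has the lower barrier, by 4.6 kcal/mol. With the change of level the chloro member's barrier moves by -2.2 kcal/mol and the hydrogen member's by -1.5 kcal/mol: the gap (the hydrogen member's barrier less the chloro member's) goes from +3.9 kcal/mol to +4.6 kcal/mol and so moves by 0.7 kcal/mol. With 55 pairs of 52 reactions of this class counted, the median size of a barrier's move is 2.2 kcal/mol, that of a gap's move 0.3 kcal/mol; 0.7 kcal/mol or less is the move of eight gaps in ten; taken over the 34 pairs whose gap is called at M06-2X/def2-TZVP: the same order at ωB97M-V/def2-TZVP in 34, the other order in none, too close to call in none; the class's count takes in this pair too. As for a further pair of this class, the gap at M06-2X/def2-TZVP carries over to ωB97M-V/def2-TZVP as it is, within 0.7 kcal/mol in eight cases of ten; a barrier by itself moves by 2.2 kcal/mol in the median, at least twice as far as a gap (0.3 kcal/mol); none of these numbers says how accurate either level is. With 0.7 kcal/mol, the move of this pair's gap lies within the allowance of 0.7 kcal/mol; and the order stands: the lower barrier is the chloro member's at M06-2X/def2-TZVP and at ωB97M-V/def2-TZVP.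

How often such an estimate holds was counted on some computed cases of the class; for further cases it may hold less often.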